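The bonds to be made and broken can be read off `O=[N+]([O-])c1ccc([C:1]#[CH:9])cc1.C[B:8](C)[Cl:2]>>C[B:8](C)/[CH:9]=[C:1](/c1ccc([N+](=O)[O-])cc1)[Cl:2]`: C9-B8 and C1-Cl2 form, and B8-Cl2 breaks. As drawn, from left to right, this step is a haloboration of an alkyne, boron and the halogen adding to one side over four centres. C1 carries the ring with the nitro group, C9 carries the hydrogen, and boron keeps its two methyl groups throughout. The triple bond C9-C1 is drawn double in the product, and as drawn B8 and Cl2 stand on the same side of it.

Three things are open. How high is the saddle point on the way from one side to the other? From which starting point is that height counted? And how far does the number move with the level of theory and with the surroundings of the molecules?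

The height comes first, and here the level is ωB97M-V/def2-TZVP//B3LYP-D3(BJ)/def2-SVP in the gas phase, energies are told in electronic energy and a barrier is measured from the separated molecules, save where something else is named. The calculation finds a barrier of 18.0 kcal/mol in electronic energy above the separated molecules at ωB97M-V/def2-TZVP//B3LYP-D3(BJ)/def2-SVP in the gas phase.

That count begins with the two molecules apart. They can also be counted from the complex they form when they meet. From that start, the same saddle point carries a barrier of 22.5 kcal/mol in electronic energy above the complex of the two partners at ωB97M-V/def2-TZVP//B3LYP-D3(BJ)/def2-SVP in the gas phase. How far apart do the two zeros lie at the level that produced the structures? Counted from the complex of the two partners the barrier in electronic energy at B3LYP-D3(BJ)/def2-SVP in the gas phase is 5.8 kcal/mol higher than counted from the separated molecules. The depth of the complex is no sharp number here: in a double-zeta basis close partners borrow each other's basis functions, and that lowers both the complex and the transition state by a few kcal/mol against the separated molecules.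

The structures stay as they are for the next question: how does the height depend on the method? Keeping the structures of the saddle point and of the minima on both sides as B3LYP-D3(BJ)/def2-SVP gave them, the barrier in electronic energy above the separated molecules in the gas phase is 13.9 kcal/mol at B3LYP-D3(BJ)/def2-SVP, 20.6 kcal/mol at M06-2X/6-311+G(d,p), 11.5 kcal/mol at PBE0-D3(BJ)/def2-SVP, 13.9 kcal/mol at PBE0-D3(BJ)/def2-TZVP and 18.0 kcal/mol at ωB97M-V/def2-TZVP.

Each value also has a shift of its own against the level that produced the geometry. Taking them in turn, from B3LYP-D3(BJ)/def2-SVP to M06-2X/6-311+G(d,p)//B3LYP-D3(BJ)/def2-SVP the barrier, counted from the separated molecules, rises by 6.7 kcal/mol; both barriers are in electronic energy in the gas phase. Next, from B3LYP-D3(BJ)/def2-SVP to PBE0-D3(BJ)/def2-SVP//B3LYP-D3(BJ)/def2-SVP the barrier, counted from the separated molecules, falls by 2.4 kcal/mol; both barriers are in electronic energy in the gas phase. Last, from B3LYP-D3(BJ)/def2-SVP to PBE0-D3(BJ)/def2-TZVP//B3LYP-D3(BJ)/def2-SVP the barrier, counted from the separated molecules, moves by 0.0 kcal/mol: the two values count as about the same; both barriers are in electronic energy in the gas phase.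

What happens once a continuum surrounds the molecules? Two solvents are tried, each with two models. For the first solvent, at B3LYP-D3(BJ)/def2-SVP, in electronic energy, a conductor-like polarizable continuum model of acetonitrile in place of the gas phase lowers the barrier, counted from the separated molecules, by 1.8 kcal/mol. Alongside it, at B3LYP-D3(BJ)/def2-SVP, in electronic energy, the SMD (solvation model based on density) continuum model of acetonitrile in place of the gas phase lowers the barrier, counted from the separated molecules, by 2.3 kcal/mol. For the second solvent, at B3LYP-D3(BJ)/def2-SVP, in electronic energy, a conductor-like polarizable continuum model of toluene in place of the gas phase moves the barrier, counted from the separated molecules, by 0.9 kcal/mol: the two values count as about the same. Alongside that, at B3LYP-D3(BJ)/def2-SVP, in electronic energy, the SMD (solvation model based on density) continuum model of toluene in place of the gas phase moves the barrier, counted from the separated molecules, by 1.0 kcal/mol: the two values count as about the same.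

Where does the step lead once C9-B8 and C1-Cl2 stand? The step has a reaction energy that comes to -6.7 kcal/mol in electronic energy between the minima at the two ends of the path at ωB97M-V/def2-TZVP//B3LYP-D3(BJ)/def2-SVP in the gas phase. The path also has a reaction energy that comes to -8.6 kcal/mol in electronic energy between the minima at the two ends of the path at B3LYP-D3(BJ)/def2-SVP in the gas phase.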